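Which bonds have to be made and which broken in `COC(=O)C[C:10]1=[CH:6][CH:7]=[CH:1][CH2:8][S:2](=O)(=O)[CH2:3]1>>COC(=O)C[C:10](/[CH:6]=[CH:7]\[CH:1]=[CH2:8])=[CH2:3].O=[S:2]=O`? Two bonds break, C8-S2 and C3-S2, and both of them are bonds of S2. No pair of atoms that stands apart in the reactant is joined in the products. What the drawing does demand is a reshuffling along the carbon skeleton: C8-C1, C7-C6 and C10-C3 each rise to a double bond, while C1-C7 and C6-C10 each drop to a single bond. The seven-membered ring opens to a chain, the side chain with the ester group stays on C10, and S2 leaves with its two oxygens as `O=S=O`. The carbon part that remains is `C=C/C=C\C(=C)CC(=O)OC`.

The step drawn here, read from left to right, is a cheletropic loss of sulfur dioxide from a 2,7-dihydrothiepine 1,1-dioxide to a hexa-1,3,5-triene whose middle double bond is cis along the chain.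

Where does a height for this step come from at all? It comes from a saddle point, and a saddle point has to be located at some level. Here the saddle point and the minima on both sides were optimised at B3LYP-D3(BJ)/def2-SVP, and each of the other levels named below is a single point on those structures. Two questions stay open. How high is the barrier at each level? And how far does each figure stand from the figure of the level of the optimisation?

The level is B3LYP-D3(BJ)/def2-SVP in the gas phase and the energies are given in electronic energy, unless something else is named; a barrier is counted from the reactant at its lowest located minimum. On that footing the step has a 20.3 kcal/mol barrier in electronic energy above the reactant at its lowest located minimum at B3LYP-D3(BJ)/def2-SVP in the gas phase. Can one figure speak for every level? Four levels are on hand, and each has to be heard. Next comes an 18.7 kcal/mol barrier in electronic energy above the reactant at its lowest located minimum at B3LYP/def2-SVP//B3LYP-D3(BJ)/def2-SVP in the gas phase. Now a second functional, with two basis sets. The saddle point carries a 30.6 kcal/mol barrier in electronic energy above the reactant at its lowest located minimum at M06-2X/6-311+G(d,p)//B3LYP-D3(BJ)/def2-SVP in the gas phase. The step then has a 32.3 kcal/mol barrier in electronic energy above the reactant at its lowest located minimum at M06-2X/6-31G(d)//B3LYP-D3(BJ)/def2-SVP in the gas phase.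

The saddle point is one part of the question, and the two sides of the step are the other. How do the separate products stand against the reactant, level by level? The step shows a reaction energy in electronic energy between the separate, relaxed molecules of the two sides at B3LYP-D3(BJ)/def2-SVP in the gas phase that comes to 18.6 kcal/mol. Next stands a reaction energy in electronic energy between the separate, relaxed molecules of the two sides at B3LYP/def2-SVP//B3LYP-D3(BJ)/def2-SVP in the gas phase that comes to 7.9 kcal/mol. Then comes a reaction energy in electronic energy between the separate, relaxed molecules of the two sides at M06-2X/6-311+G(d,p)//B3LYP-D3(BJ)/def2-SVP in the gas phase that comes to 23.3 kcal/mol. The remaining entry is a reaction energy in electronic energy between the separate, relaxed molecules of the two sides at M06-2X/6-31G(d)//B3LYP-D3(BJ)/def2-SVP in the gas phase that comes to 25.3 kcal/mol.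

Back to the barrier. How large is the gap between the level of the optimisation and each of the others, and which way does it run? In the order used above, in electronic energy in the gas phase, the change from B3LYP-D3(BJ)/def2-SVP to B3LYP/def2-SVP//B3LYP-D3(BJ)/def2-SVP lowers the barrier, counted from the reactant at its lowest located minimum, by 1.6 kcal/mol. Then, in electronic energy in the gas phase, the change from B3LYP-D3(BJ)/def2-SVP to M06-2X/6-311+G(d,p)//B3LYP-D3(BJ)/def2-SVP raises the barrier, counted from the reactant at its lowest located minimum, by 10.3 kcal/mol. Finally, in electronic energy in the gas phase, the change from B3LYP-D3(BJ)/def2-SVP to M06-2X/6-31G(d)//B3LYP-D3(BJ)/def2-SVP raises the barrier, counted from the reactant at its lowest located minimum, by 12.0 kcal/mol.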